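`C=C/[CH:3]=[N+:2](\C)[CH2-:1].C[Se][CH:9]=[CH2:8]`

C3 carries a vinyl group and one hydrogen, and a drawn double bond joins it to N2. N2 carries a methyl group and the formal positive charge. C1, on the other side of N2, is a methylene end with the formal negative charge. So one partner offers a chain of three atoms, C3, N2 and C1, with a carbon at each end. In the other partner, C9 carries the methylseleno group, C8 is a bare methylene end, and the two share a drawn double bond.

Written out, with labels on the reacting atoms: `C=C/[CH:3]=[N+:2](\C)[CH2-:1].C[Se][CH:9]=[CH2:8]>>C=C[C@@H:3]1[N:2](C)[CH2:1][C@@H:9]([Se]C)[CH2:8]1`.

As drawn, from left to right, this step is a 1,3-dipolar cycloaddition of an azomethine ylide to an alkene.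

Reading the two sides against each other, C3 meets C8 and C1 meets C9. Two bonds form, C3-C8 and C1-C9. C3-N2 drops to a single bond, and C8-C9 drops to a single bond. The formal charges on N2 and C1 are gone on the right-hand side. The vinyl group keeps its double bond as drawn, and the selenium stays on C9.

The product is a five-membered ring with one nitrogen in it. Going round it gives N2, C1, C9, C8, C3, so C8 stands between the carbon with the selenium and the carbon with the vinyl group. The transition state in the calculation is exo, and the reacting atoms form a ring of five.

Open for now: how high is the barrier, where on the path does the transition state lie, and do C3-C8 and C1-C9 change together or one after the other? And what separates the two ends of the path?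

Conventions for these notes: barriers are counted from the complex of the two partners; unless something else is named they are given in electronic energy, in the gas phase, at B3LYP-D3(BJ)/def2-SVP. Also, charges are IAO charges and bond orders are Wiberg bond orders in the IAO basis.

The thing to look at is the pair of gaps, C3 to C8 and C1 to C9, with the energy beside them.

At 24% of the stretch of the path in which the bonds change the electronic energy at B3LYP-D3(BJ)/def2-SVP in the gas phase is 1.6 kcal/mol above the complex of the two partners, with C3-C8 at 2.46 Å (bond order 0.22), C1-C9 at 2.49 Å (0.23).

So where is the top of the climb? The transition state comes at 28% of the stretch of the path in which the bonds change. Judged by how far the bond changes have come, the transition state is early.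

And how high is that top? The calculation finds a barrier of 1.7 kcal/mol in electronic energy above the complex of the two partners at B3LYP-D3(BJ)/def2-SVP in the gas phase. Beside it goes a barrier of 2.0 kcal/mol in electronic energy above the complex of the two partners at ωB97M-V/def2-TZVP//B3LYP-D3(BJ)/def2-SVP in the gas phase.

Now the two new bonds against each other, starting at the saddle point. At the transition state, C1-C9 and C3-C8 are about equally far along.

Where along the stretch does each of them reach its midpoint? C3-C8 is half changed at 53% of the stretch of the path in which the bonds change, and C1-C9 is half changed at 51% of that stretch.

And what does the profile look like as a whole? The path has a single stage.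

Then the same two carbon pairs again, C3 with C8 and C1 with C9, this time towards the right-hand side of the stretch.

At 98% of the stretch of the path in which the bonds change the electronic energy at B3LYP-D3(BJ)/def2-SVP in the gas phase is 39.9 kcal/mol below the complex of the two partners, with C3-C8 at 1.70 Å (bond order 0.90), C1-C9 at 1.66 Å (0.93).

The point at 98% of that stretch is not the path's end: its energy stands 10.0 kcal/mol above the minimum at the product end of the path. Over the whole path the calculation finds a reaction energy in electronic energy between the minima at the two ends of the path at B3LYP-D3(BJ)/def2-SVP in the gas phase that comes to -49.9 kcal/mol. For steps of this kind the more reliable ωB97M-V/def2-TZVP puts the reaction energy about 9 kcal/mol lower than B3LYP-D3(BJ)/def2-SVP does, which would make it about -59 kcal/mol for this step.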